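The bonds to be made and broken in this step carry their atom labels in the reaction as drawn, `C=[C:7]=[O:1].C[C:5](Cl)=[C:2]=O>>C=[C:7]1[O:1][C:2](=O)[C@:5]1(C)Cl`. As drawn, from left to right, this step is a [2+2] cycloaddition of two ketenes to a 4-alkylidene beta-lactone (the diketene type). Two bonds form, C5-C7 and C2-O1. No bond breaks: C5-C2 drops to a single bond, and C7-O1 drops to a single bond. The molecule `C=[C:7]=[O:1]` is the unsubstituted ketene, a chain of three heavy atoms in which a methylene end is doubly bonded to C7 and C7 is doubly bonded to O1. The molecule `C[C:5](Cl)=[C:2]=O` is a disubstituted ketene. Its central carbon, C2, is doubly bonded to C5 and to an oxygen that carries no label. C5 is the substituted end of this chain, and it bears a methyl group and a chlorine atom. None of the four reacting atoms carries a hydrogen. Each ketene brings one double bond to the change: the unsubstituted ketene brings C7-O1, and the disubstituted ketene brings C5-C2. The methylene end and the oxygen on C2 gain no new bond. New in `C=[C:7]1[O:1][C:2](=O)[C@:5]1(C)Cl` is a four-membered ring made of C7, O1, C2 and C5. In this ring O1 links C7 to C2, C2 bears a carbonyl oxygen, and C7 bears the exocyclic double bond to the methylene end. C5 now holds four different groups, the methyl group, the chlorine atom, C2 and C7, and it is drawn as a stereocentre of one configuration. Barriers from the separated molecules, in electronic energy, in the gas phase, on geometries optimised at B3LYP-D3(BJ)/def2-SVP. At M06-2X/def2-TZVP this step's barrier is 20.1 kcal/mol, at ωB97M-V/def2-TZVP 19.3 kcal/mol: a move by -0.8 kcal/mol. The 266 steps of its class computed alike show -0.9 kcal/mol in the median for that change, eight of ten between -1.8 kcal/mol and -0.3 kcal/mol: this step lies inside that span. Add the class's median to a barrier at M06-2X/def2-TZVP: in eight of ten or more of these steps the sum lay within 0.9 kcal/mol of the barrier at ωB97M-V/def2-TZVP; on a next step of the class allow for as much. For this step too the sum came within the allowance: 19.2 kcal/mol, 0.1 kcal/mol from its barrier at ωB97M-V/def2-TZVP.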